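I begin at the reactant end of the path, with two separate molecules and every bond as drawn. I write the whole step down: `C1C[N+:1]([O-:9])=[CH:8]C1.CC(=O)N(C)C[C:5]#[CH:3]>>CC(=O)N(C)C[C:5]1=[CH:3][C@H:8]2CCC[N:1]2[O:9]1`. As drawn, from left to right, this step is a 1,3-dipolar cycloaddition of a nitrone to an alkyne.

I take the left partner, `[O-:9][N+:1]1=[CH:8]CCC1`. It is a five-membered ring. N1 sits in the ring and carries a formal positive charge. O9 hangs on N1 and carries a formal negative charge. N1 is double bonded to C8, and C8 bears one hydrogen. The other three ring atoms are methylene carbons.

Now the right partner, `[CH:3]#[C:5]CN(C)C(C)=O`. Its triple bond runs between C5 and C3. C3 is the terminal carbon and bears one hydrogen. C5 carries a methylene group. That methylene leads to an amide nitrogen, which also bears a methyl group and an acetyl group.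

Then the product, `CC(=O)N(C)C[C:5]1=[CH:3][C@H:8]2CCC[N:1]2[O:9]1`. I trace the new ring. O9, N1, C8, C3 and C5 close a five-membered ring. It shares the C8-N1 bond with the old ring, so the product is bicyclic. O9 stays on N1. C3 keeps its hydrogen, and C5 keeps its side chain.

I list the changes and commit to them. Two bonds form. C8-C3 is one new bond. O9-C5 is the other. C8-N1 drops to a single bond. C3-C5 is triple on the left and double on the right.

I need two conventions now. Bond orders are Wiberg bond orders in the IAO basis and charges are IAO charges. Unless the sentence names something else, read every energy as electronic energy at B3LYP-D3(BJ)/def2-SVP in the gas phase and every barrier as measured from the complex of the two partners.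

I take up the path at C8 and C3, then at O9 and C5. At 4% of the stretch of the path in which the bonds change, the electronic energy at B3LYP-D3(BJ)/def2-SVP in the gas phase is 8.6 kcal/mol above the complex of the two partners, with C8-C3 at 2.61 Å (bond order 0.06), O9-C5 at 2.51 Å (0.06).

Where does the transition state lie? 40% of the stretch of the path in which the bonds change lies before the transition state. How high does it stand? The calculation gives a barrier of 17.0 kcal/mol at B3LYP-D3(BJ)/def2-SVP in the gas phase, in electronic energy, above the complex of the two partners. Next to that stands a barrier of 18.7 kcal/mol at ωB97M-V/def2-TZVP//B3LYP-D3(BJ)/def2-SVP in the gas phase, in electronic energy, above the complex of the two partners. How far have the forming bonds come at that saddle point? Early or late is judged here by the bond orders: on average the two forming bonds have come 32% of their way at the transition state (early under 40%, late over 60%), which makes it early; the place on the way, in per cent of the stretch, is a second measure. Along the path the bonds change in one stage.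

I cross the saddle point and look again at C8 and C3, then at O9 and C5. At 77% of the stretch of the path in which the bonds change, the electronic energy at B3LYP-D3(BJ)/def2-SVP in the gas phase is 7.2 kcal/mol below the complex of the two partners, with C8-C3 at 1.74 Å (bond order 0.85), O9-C5 at 1.71 Å (0.76).

The point at 77% of that stretch is not the path's end: its energy stands 32.7 kcal/mol above the minimum at the product end of the path. The whole path carries a reaction energy of -39.9 kcal/mol at B3LYP-D3(BJ)/def2-SVP in the gas phase, in electronic energy, between the minima at the two ends of the path.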